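What separates the barrier of this step in two kinds of calculation, and what allowance do I carry to a next step of its kind?

Let us take the drawing as it stands: `C=[C:2]([CH2:7][N:5]=O)[CH2:9]O>>O=[N:5][CH2:9]O.C=[C:2]=[CH2:7]`. C2 is an alkene carbon with a terminal methylene on its double bond, and it has two further neighbours, C7 and C9, both methylene carbons. C7 carries the nitroso group through N5, and C9 carries a hydroxyl group. The reactant is one open-chain molecule, and the products are two.

A carbon-nitrogen bond forms, a carbon-carbon bond breaks, a carbon-nitrogen bond breaks and a carbon-carbon single bond becomes a double bond: this step and the other members of its class, steps that start from one molecule, taken from two public data sets and computed anew, share this pattern of bonds. In the steps of one class the same bonds change and the same ones share an atom; the members have at most 10 non-hydrogen atoms.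

Now give each of those changes its atoms, one at a time. The nitroso nitrogen N5 starts on C7, and C7-N5 breaks. The same nitrogen ends on C9, the carbon with the hydroxyl group, where C9-N5 forms as a new bond. C9 gives up its link to the alkene carbon: C9-C2 breaks. C7-C2 rises to a double bond. At the saddle point the reacting atoms C2, C7, N5 and C9 form a ring of four atoms. What is new in the products is this: one small molecule has the nitroso group and the hydroxyl group on the same carbon, C9, and the other is allene, in which C2 bears two double bonds.

Counted from the minimum at the reactant end of the path: electronic energies, gas phase, geometries from B3LYP-D3(BJ)/def2-SVP throughout. The barrier of this step: 75.0 kcal/mol at B3LYP/def2-SVP; 75.1 kcal/mol at B3LYP-D3(BJ)/def2-SVP; the move, +0.1 kcal/mol. Among the 419 steps of its class computed alike the median move is -0.5 kcal/mol; between -1.5 kcal/mol and +0.1 kcal/mol lie eight of ten: this step lies at the upper edge of that span. The class's median move is small, -0.5 kcal/mol, so it is the allowance that counts; what carries over to a next step computed alike is the barrier at B3LYP/def2-SVP plus the class's median, with an allowance of 1.0 kcal/mol, as an estimate of the barrier at B3LYP-D3(BJ)/def2-SVP: in the class itself that held for eight of ten or more of the steps. Two distances for this step: 0.1 kcal/mol between its barriers at B3LYP/def2-SVP and at B3LYP-D3(BJ)/def2-SVP as they stand, 0.6 kcal/mol once the median is added (74.5 kcal/mol): the latter is within the allowance; for this one step adding the median widens the miss. This step belongs to the 419 steps counted.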